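This case turns on the groups that sit on and around the reacting atoms in `C[C:2]1=[C:5](C)[C@H:1](c2ccco2)[C:8]1=O>>C[C:2](/[C:5](C)=[CH:1]\c1ccco1)=[C:8]=O`. The drawn reactant holds a four-membered ring with a ketone carbonyl. C1 bears a hydrogen and a furyl group and is bonded to the carbonyl carbon C8, while C2 and C5 each carry a methyl group and share the ring double bond. Across the arrow, C8-C1 breaks, C5-C1 rises to a double bond, C2-C5 drops to a single bond and C8-C2 rises to a double bond.

The step drawn here, read from left to right, is an electrocyclic ring opening of a cyclobutenone to a vinylketene.

From the structures one would expect the loss of the ring to favour the open form, while the change from a ketone carbonyl to a ketene should cost enough to offset that gain. The forecaster reasoned that the furyl group on C1 would extend conjugation through C1, C5, C2 and the ketene. It expected the methyl group on the ketene carbon C2 to take back part of the gain. The forecaster mistakenly took the furyl group to rotate outward, though the drawn Z product has it turned inward, and argued on that premise that it would stabilise the transition state, which should bring the barrier somewhat below that of the bare ring. The forecaster concluded that the opening would cost energy on balance, and that the barrier would be set accordingly.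

How high, then, does the saddle point of this opening stand? One saddle point can be quoted as several numbers, all correct, so the kind of energy has to be named each time. For what comes next, the level is ωB97M-V/def2-TZVP//B3LYP-D3(BJ)/def2-SVP in the gas phase and the energies are given in electronic energy, unless something else is named; a barrier is counted from the minimum at the reactant end of the path.

The starting figure for the opening is a 31.0 kcal/mol barrier in electronic energy above the minimum at the reactant end of the path at ωB97M-V/def2-TZVP//B3LYP-D3(BJ)/def2-SVP in the gas phase. The blind forecast of 27.0 kcal/mol for the barrier in electronic energy above the minimum at the reactant end of the path at ωB97M-V/def2-TZVP//B3LYP-D3(BJ)/def2-SVP in the gas phase came out 4.0 kcal/mol too low.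

The sequence of kinds of energy now moves outward from that bare figure. Next comes a 29.3 kcal/mol barrier in electronic energy with zero-point energy above the minimum at the reactant end of the path at ωB97M-V/def2-TZVP//B3LYP-D3(BJ)/def2-SVP in the gas phase. The thermal step adds a further entry, a 29.3 kcal/mol barrier in enthalpy above the minimum at the reactant end of the path at ωB97M-V/def2-TZVP//B3LYP-D3(BJ)/def2-SVP in the gas phase. The vibrations treated harmonically yield a 29.4 kcal/mol barrier in free energy (harmonic, 1 atm) above the minimum at the reactant end of the path at ωB97M-V/def2-TZVP//B3LYP-D3(BJ)/def2-SVP in the gas phase. The treatment of the low modes yields a 29.2 kcal/mol barrier in free energy (low modes after Grimme, 1 atm) above the minimum at the reactant end of the path at ωB97M-V/def2-TZVP//B3LYP-D3(BJ)/def2-SVP in the gas phase.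

The standard state of a free energy for dissolved species is a reference concentration of unit molarity, in place of the reference pressure used for a gas. On that reference, the harmonic entry reads as a 29.4 kcal/mol barrier in free energy (harmonic, 1 M) above the minimum at the reactant end of the path at ωB97M-V/def2-TZVP//B3LYP-D3(BJ)/def2-SVP in the gas phase. The entry with the low-mode treatment appears as a 29.2 kcal/mol barrier in free energy (low modes after Grimme, 1 M) above the minimum at the reactant end of the path at ωB97M-V/def2-TZVP//B3LYP-D3(BJ)/def2-SVP in the gas phase.

What remains is where the step leads, from the ring to the open vinylketene. The geometry method alone finds a reaction energy in electronic energy between the minima at the two ends of the path at B3LYP-D3(BJ)/def2-SVP in the gas phase that comes to 1.9 kcal/mol. The step ends with a reaction energy in electronic energy between the minima at the two ends of the path at ωB97M-V/def2-TZVP//B3LYP-D3(BJ)/def2-SVP in the gas phase that comes to 6.1 kcal/mol. The blind forecast of 3.0 kcal/mol for the reaction energy in electronic energy between the minima at the two ends of the path at ωB97M-V/def2-TZVP//B3LYP-D3(BJ)/def2-SVP in the gas phase came out 3.1 kcal/mol too low.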